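The difluoromethyl member: `FC(F)[CH2:6][OH:8].COC[C:2](C)=[O:7]>>FC(F)[CH:6]=[O:8].COC[C@H:2](C)[OH:7]`. The cyclopropyl member: `C1CC1[CH2:6][OH:8].COC[C:2](C)=[O:7]>>C1CC1[CH:6]=[O:8].COC[C@@H:2](C)[OH:7]`. The two reactions shown share their class: either one, taken from left to right as drawn, is an uncatalysed transfer of two hydrogens from an alcohol to a carbonyl group.

Both reactions have the same ketone on the left-hand side, `COC[C:2](C)=[O:7]`, whose carbonyl group joins C2 and O7. Beside it stands an alcohol in which C6 carries H6 and the oxygen O8, and O8 carries H8. On the right-hand side stand an aldehyde built on C6 and O8, and a secondary alcohol built on C2, where C2 carries the former H6 and O7 carries the former H8. The right-hand side has two bonds that the left-hand side has not: H6-C2 and H8-O7 form. Two are gone: H6-C6 and O8-H8 break. C6-O8 rises to a double bond, and C2-O7 drops to a single bond. The two reactions differ in one group, bonded to C6. In the difluoromethyl member it is a carbon bearing two fluorines and a hydrogen; in the cyclopropyl member it is a three-membered carbon ring, joined to C6 through one ring carbon. On both sides of each reaction the group stands directly on C6, itself an atom whose bonds change, in the alcohol on the left and in the aldehyde on the right.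

The four numbers rest on the structures optimised at B3LYP-D3(BJ)/def2-SVP, on which the harmonic frequencies are computed at the same level; a difference of 1.0 kcal/mol or less is too close to call; above that, the lower reaction energy is the more negative or less positive one; for both members the reaction energy is taken between the separate, relaxed molecules of the two sides, right-hand side less left-hand side; the reaction energies compared come from the single level B3LYP-D3(BJ)/def2-SVP, for the gas phase; free energy is meant at 298.15 K, with each molecule as an ideal gas at 1 atm. In electronic energy the difluoromethyl member shows a reaction energy of 8.9 kcal/mol, the cyclopropyl member one of -3.0 kcal/mol: the cyclopropyl member is lower in reaction energy by 11.9 kcal/mol. In free energy, 9.6 kcal/mol is computed as the reaction energy of the difluoromethyl member, -1.6 kcal/mol as that of the cyclopropyl member: a difference of 11.2 kcal/mol, and the cyclopropyl member lies lower. Subtracting the difluoromethyl member's reaction energy from the cyclopropyl member's gives the energy of a formal exchange: the cyclopropyl member's reaction forwards, the difluoromethyl member's backwards. As the kind of energy changes, the difluoromethyl member's reaction energy shifts by +0.7 kcal/mol, the cyclopropyl member's by +1.4 kcal/mol; with its sign, the difference is -11.9 kcal/mol before and -11.2 kcal/mol after the change, 0.7 kcal/mol apart. From 215 reactions of this class 242 pairs were formed and counted: the median sizes are 0.9 kcal/mol for the shift of a reaction energy and 0.4 kcal/mol for the change of a difference; in eight pairs out of ten the change stays at 0.9 kcal/mol or less; of 153 pairs with a lower member in electronic energy, that member is still the lower in free energy in 142, the other one in none, and the call is too close in 11; this pair was itself counted. On a further pair from this class, carry the difference in electronic energy over unchanged; eight times out of ten the difference in free energy lies within 0.9 kcal/mol of that; in 142 of the 153 ranked pairs the lower member stays the same; one reaction energy alone shifts by 0.9 kcal/mol in the median, at least double the 0.4 kcal/mol of a difference; the accuracy of the harmonic treatment is not what these counts test. Held against that rule, this pair's difference changes by 0.7 kcal/mol, within the rule's 0.9 kcal/mol; and the cyclopropyl member keeps the lower reaction energy from electronic energy to free energy.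

How often such an estimate holds was counted on some computed cases of the class; for further cases it may hold less often.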